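Take a look at the reaction as drawn: `O=c1o[cH:2][cH:4][cH:1][cH:7]1.Cl[CH:8]=[CH2:9]>>O=C1O[C@H:2]2[CH:4]=[CH:1][C@@H:7]1[CH2:9][C@@H:8]2Cl`. What sits on the reacting atoms? C2 carries the ring oxygen, C7 carries the carbonyl carbon of the ester group, C8 carries the chlorine, and C9 is a methylene end. As drawn, from left to right, this step is a Diels-Alder reaction of a 2-pyrone with an alkene. The bonds C7-C9 and C2-C8 form, C1-C4 rises to a double bond, and C1-C7, C2-C4 and C9-C8 drop to single bonds.

What would you expect from these structures alone? The forecaster reasoned that the ester group on C7 would make the diene electron-poor. It thought the chlorine would neither strongly activate nor strongly deactivate the alkene. The forecaster argued that the ring would have to give up its delocalization at the transition state. It expected a barrier above that of a simple diene with an activated alkene because neither partner would be activated in a complementary way. For the reaction energy the forecaster reasoned that two sigma bonds replacing two pi bonds would be strongly downhill. It expected the lost delocalization and the bridged bicyclic framework to claw back part of that gain.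

Now to the numbers. The level is ωB97M-V/def2-TZVP//B3LYP-D3(BJ)/def2-SVP in the gas phase, the energies are given in electronic energy and a barrier is counted from the separated molecules, unless something else is named. Starting from the bare electronic energy, the calculation gives a barrier that comes to 21.2 kcal/mol above the separated molecules, in electronic energy at ωB97M-V/def2-TZVP//B3LYP-D3(BJ)/def2-SVP in the gas phase. The blind forecast of 27.0 kcal/mol for the barrier in electronic energy above the separated molecules at ωB97M-V/def2-TZVP//B3LYP-D3(BJ)/def2-SVP in the gas phase proved 5.8 kcal/mol too high.

What happens as you change the kind of energy? With zero-point energy you reach a barrier that comes to 22.8 kcal/mol above the separated molecules, in electronic energy with zero-point energy at ωB97M-V/def2-TZVP//B3LYP-D3(BJ)/def2-SVP in the gas phase. Enthalpy brings you to a barrier that comes to 21.9 kcal/mol above the separated molecules, in enthalpy at ωB97M-V/def2-TZVP//B3LYP-D3(BJ)/def2-SVP in the gas phase. Free energy comes next, and the saddle point carries a barrier that comes to 35.8 kcal/mol above the separated molecules, in free energy (harmonic, 1 atm) at ωB97M-V/def2-TZVP//B3LYP-D3(BJ)/def2-SVP in the gas phase.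

What does the treatment of low modes after Grimme do? It gives each vibration an entropy between that of a harmonic oscillator and that of a free rotor, closer to the rotor the softer the vibration. With that treatment you find a barrier that comes to 36.0 kcal/mol above the separated molecules, in free energy (low modes after Grimme, 1 atm) at ωB97M-V/def2-TZVP//B3LYP-D3(BJ)/def2-SVP in the gas phase. The standard state is the last choice of this kind, and the harmonic treatment then has a barrier that comes to 33.9 kcal/mol above the separated molecules, in free energy (harmonic, 1 M) at ωB97M-V/def2-TZVP//B3LYP-D3(BJ)/def2-SVP in the gas phase. The low-mode treatment has a barrier that comes to 34.1 kcal/mol above the separated molecules, in free energy (low modes after Grimme, 1 M) at ωB97M-V/def2-TZVP//B3LYP-D3(BJ)/def2-SVP in the gas phase.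

From where do you count? Until now the count has run from the separated molecules. Start from the complex of the two partners and you get a barrier that comes to 25.9 kcal/mol above the complex of the two partners, in electronic energy at ωB97M-V/def2-TZVP//B3LYP-D3(BJ)/def2-SVP in the gas phase. The same start in free energy gives a barrier that comes to 30.0 kcal/mol above the complex of the two partners, in free energy (harmonic, 1 atm) at ωB97M-V/def2-TZVP//B3LYP-D3(BJ)/def2-SVP in the gas phase.

How far apart do the two zeros lie? Counted from the complex of the two partners the barrier in electronic energy at B3LYP-D3(BJ)/def2-SVP in the gas phase is 6.2 kcal/mol higher than counted from the separated molecules. One caution: in a basis of this size each partner borrows the other's basis functions once the two are close, which lowers the complex and the transition state by a few kcal/mol against the separated molecules (basis-set superposition).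

Where does the step lead? The path has a -26.8 kcal/mol reaction energy between the minima at the two ends of the path, in electronic energy at ωB97M-V/def2-TZVP//B3LYP-D3(BJ)/def2-SVP in the gas phase. The same path carries a -20.9 kcal/mol reaction energy between the minima at the two ends of the path, in electronic energy at B3LYP-D3(BJ)/def2-SVP in the gas phase. The free molecules show a -31.5 kcal/mol reaction energy between the separate, relaxed molecules of the two sides, in electronic energy at ωB97M-V/def2-TZVP//B3LYP-D3(BJ)/def2-SVP in the gas phase. The blind forecast of -22.0 kcal/mol for the reaction energy in electronic energy between the separate, relaxed molecules of the two sides at ωB97M-V/def2-TZVP//B3LYP-D3(BJ)/def2-SVP in the gas phase proved 9.5 kcal/mol too high.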